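`C[C:6]1=[N:5][C:8](=O)[N:4](C)C1`

As drawn, a methyl group sits on C6, a second methyl group on N4 and a doubly bonded oxygen on C8 in the step `C[C:6]1=[N:5][C:8](=O)[N:4](C)C1>>C[C:6]1([N:5]=[C:8]=O)C[N:4]1C`. This step is classed by the bonds that change in it: a carbon-nitrogen bond forms, a carbon-nitrogen bond breaks, a carbon-nitrogen single bond becomes a double bond and a carbon-nitrogen double bond becomes a single bond; the other members are steps that start from one molecule, taken from a public data set and computed anew, that share this pattern. Membership goes by the changing bonds and by which of them share an atom, not by what else the molecule bears; the largest member has 10 non-hydrogen atoms. The reactant is a five-membered ring of C6, N5, C8, N4 and a methylene carbon that joins N4 to C6. C6 is bound to N5 by a double bond, and N5 carries no hydrogen. C8 is a carbonyl carbon between the two ring nitrogens. N4 and C6 have no bond to each other in the reactant, and the methylene carbon is their one link on that side of the ring. In the step, the N4-C6 bond forms and the N4-C8 bond breaks. C6-N5 drops to a single bond and C8-N5 rises to a double bond. At the saddle point the reacting atoms N4, C6, N5 and C8 form a ring of four atoms. The product has two new parts: a three-membered ring of N4, C6 and the methylene carbon, and an isocyanate group attached to C6 through N5. C6 now bears its methyl group, two ring bonds and N5, while C8 stands outside any ring, doubly bonded to N5 and to oxygen. Both barriers are electronic energies in the gas phase, counted from the minimum at the reactant end of the path, on geometries from B3LYP-D3(BJ)/def2-SVP. The barrier of this step: 67.3 kcal/mol at B3LYP-D3(BJ)/def2-SVP; 65.8 kcal/mol at ωB97M-V/def2-TZVP; the move, -1.5 kcal/mol. Among the 116 steps of its class computed alike the median move is -1.3 kcal/mol; between -3.4 kcal/mol and +0.4 kcal/mol lie eight of ten: this step lies inside that span. The class moves by -1.3 kcal/mol in the median, by less than its allowance; on a single step the median may help or not; the barrier at ωB97M-V/def2-TZVP of a next step computed alike is estimated by its barrier at B3LYP-D3(BJ)/def2-SVP with the class's median added, give or take 2.1 kcal/mol: of the steps counted, eight of ten or more bear that out. If nothing is added, this step's barrier at B3LYP-D3(BJ)/def2-SVP is 1.5 kcal/mol off the one at ωB97M-V/def2-TZVP; adding the median gives 66.0 kcal/mol and leaves 0.2 kcal/mol: within the allowance. This step is one of the 116 steps counted.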